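What happens when this sulfide meets this bromide, and how high is the climb on the way?

Begin with what sits on the reacting atoms in the drawing: `Cc1ccc(C[S:7]C)cc1.N#C[CH2:4][Br:8]>>Cc1ccc(C[S@@+:7](C)[CH2:4]C#N)cc1.[Br-:8]`. S7 carries a methyl group and a benzyl group, and the ring of that benzyl group bears a methyl group of its own. C4 is a methylene carbon that carries a cyano group and Br8. On the right, S7 has three carbon neighbours and a formal positive charge, and Br8 stands alone as bromide with a formal negative charge. S7-C4 forms and C4-Br8 breaks. The step drawn here, read from left to right, is a bimolecular alkylation of a sulfide by an alkyl halide to a sulfonium salt.

From these structures one would expect S7 to attack C4 from the side opposite Br8. The forecaster reasoned that the cyano group should make C4 more electrophilic and should lower the barrier compared with a plain alkyl bromide. Bromide should be a good leaving group, and the forecaster argued that forming an ion pair from neutral partners would carry a cost. The forecaster guessed a figure for the barrier from these points. The forecaster reasoned that the forming and breaking bonds would change together, and it assumed that no intermediate would appear. The path should then run in one stage. The forecaster pictured both partners partly bonded at the transition state, and it concluded that this point would be central.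

Now for the calculation's footing: the level is B3LYP-D3(BJ)/ma-def2-SVP (with p functions on hydrogen) in a conductor-like polarizable continuum model of acetonitrile and the energies are given in electronic energy, unless something else is named; a barrier is counted from the complex of the two partners; the geometries were optimised in that medium too. Charges are IAO charges and bond orders are Wiberg bond orders in the IAO basis.

Watch S7-C4 and C4-Br8 along the path: at 3% of the stretch of the path in which the bonds change the electronic energy at B3LYP-D3(BJ)/ma-def2-SVP (with p functions on hydrogen) in a conductor-like polarizable continuum model of acetonitrile is 3.3 kcal/mol above the complex of the two partners, with S7-C4 at 2.92 Å (bond order 0.06), C4-Br8 at 2.06 Å (0.88).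

Where does the transition state lie? The transition state lies at 48% of the stretch of the path in which the bonds change. The blind forecast that the transition state would be central holds: judged by how far the bond changes have come at the transition state, 48% on average (under 40% early, over 60% late), the transition state is central; the per cent of the stretch says where it lies on the way, which is another measure. As for the shape of the path, the blind forecast that the path would run in one stage holds: the path has a single stage. The sequence of the two bonds comes next: the forecast that the two bonds would change together along the path has the bond orders leaning against it: they put the breaking of C4-Br8 ahead of the forming of S7-C4, though not by enough on every measure for a firm call.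

How high is the climb to the transition state? Here the climb comes out as a barrier of 21.6 kcal/mol in electronic energy above the complex of the two partners at ωB97M-V/def2-TZVP//B3LYP-D3(BJ)/ma-def2-SVP (with p functions on hydrogen) in a conductor-like polarizable continuum model of acetonitrile. Beside it stands a barrier of 13.2 kcal/mol in electronic energy above the complex of the two partners at B3LYP-D3(BJ)/ma-def2-SVP (with p functions on hydrogen) in a conductor-like polarizable continuum model of acetonitrile. The blind forecast of 17.0 kcal/mol for the barrier in electronic energy above the complex of the two partners at B3LYP-D3(BJ)/ma-def2-SVP (with p functions on hydrogen) in a conductor-like polarizable continuum model of acetonitrile lies 3.8 kcal/mol over the calculated value.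

Now look again at S7-C4 and C4-Br8: at 74% of the stretch of the path in which the bonds change the electronic energy at B3LYP-D3(BJ)/ma-def2-SVP (with p functions on hydrogen) in a conductor-like polarizable continuum model of acetonitrile is 8.1 kcal/mol above the complex of the two partners, with S7-C4 at 2.20 Å (bond order 0.68), C4-Br8 at 2.76 Å (0.17). The point at 74% of that stretch is not the path's end: its energy stands 16.5 kcal/mol above the minimum at the product end of the path. The calculation gives a reaction energy in electronic energy between the minima at the two ends of the path at B3LYP-D3(BJ)/ma-def2-SVP (with p functions on hydrogen) in a conductor-like polarizable continuum model of acetonitrile that comes to -8.4 kcal/mol.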